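I start with what is drawn. The dipole is `CC(=O)[C:1]#[N+:2][O-:6]`: an acetyl group sits on C1, then comes N2 with its positive formal charge, then O6 with the negative one. The alkene is `NC(=O)[CH:9]=[CH2:7]`: C9 carries the primary amide group, and C7 is a bare methylene end. The product is `CC(=O)[C:1]1=[N:2][O:6][C@@H:9](C(N)=O)[CH2:7]1`. I read the changes off these drawings. C1-C7 forms. O6-C9 forms. C7-C9 drops to a single bond, and C1-N2 drops from a triple to a double bond. The reacting atoms C1, N2, O6, C9 and C7 make a ring of five atoms at the transition state.

Now the expectation, made from the structures alone. The forecaster reasoned that both the acetyl group and the amide group pull electrons, so the pairing should not be strongly polarised either way. It reasoned that the climb would mostly pay for bending the linear dipole, and that a dipole of this sort should bend somewhat easily. For the energy of reaction the forecaster argued that two pi bonds would be traded for two sigma bonds. It expected a small penalty from the conjugation that the alkene would give up.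

I need a convention now: the level is ωB97M-V/def2-TZVP//B3LYP-D3(BJ)/def2-SVP in the gas phase and the energies are given in electronic energy, unless something else is named; a barrier is counted from the separated molecules. For this saddle point the calculation gives a barrier of 9.6 kcal/mol in electronic energy above the separated molecules at ωB97M-V/def2-TZVP//B3LYP-D3(BJ)/def2-SVP in the gas phase. On the height of the climb, the blind forecast of 12.0 kcal/mol for the barrier in electronic energy above the separated molecules at ωB97M-V/def2-TZVP//B3LYP-D3(BJ)/def2-SVP in the gas phase came out 2.4 kcal/mol too high. The product side comes next, with a -56.2 kcal/mol reaction energy in electronic energy between the separate, relaxed molecules of the two sides at ωB97M-V/def2-TZVP//B3LYP-D3(BJ)/def2-SVP in the gas phase. The blind forecast of -44.0 kcal/mol for the reaction energy in electronic energy between the separate, relaxed molecules of the two sides at ωB97M-V/def2-TZVP//B3LYP-D3(BJ)/def2-SVP in the gas phase came out 12.2 kcal/mol too high.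

Next I ask from where I count. The two partners can meet in a complex, and from that zero I find a barrier of 18.4 kcal/mol in electronic energy above the complex of the two partners at ωB97M-V/def2-TZVP//B3LYP-D3(BJ)/def2-SVP in the gas phase.

Then the level, on the same geometries: with the saddle point and the minima on both sides kept as optimised at B3LYP-D3(BJ)/def2-SVP, the barrier in electronic energy above the separated molecules in the gas phase comes to 4.6 kcal/mol at B3LYP-D3(BJ)/def2-SVP, 7.5 kcal/mol at B3LYP-D3(BJ)/def2-TZVP, 7.0 kcal/mol at PBE0-D3(BJ)/def2-TZVP, 8.4 kcal/mol at ωB97X-D/def2-SVP and 9.6 kcal/mol at ωB97M-V/def2-TZVP.

The medium is my remaining question. For the polar continuum, going from the gas phase to the SMD (solvation model based on density) continuum model of acetonitrile at B3LYP-D3(BJ)/def2-SVP, in electronic energy, raises the barrier, counted from the separated molecules, by 1.3 kcal/mol. For the other medium, going from the gas phase to the SMD (solvation model based on density) continuum model of toluene at B3LYP-D3(BJ)/def2-SVP, in electronic energy, raises the barrier, counted from the separated molecules, by 1.3 kcal/mol.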